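The bonds to be made and broken all stand in the labels of `O=[C:4]=[CH:7]Cl.COC(=O)[CH:3]=[O:1]>>COC(=O)[C@H:3]1[C@@H:7](Cl)[C:4](=O)[O:1]1`. As drawn, from left to right, this step is a [2+2] cycloaddition of a ketene with a carbonyl compound to a beta-lactone. The ketene here is chloroketene, `O=[C:4]=[CH:7]Cl`. Its central carbon, C4, carries a double bond to the unlabelled oxygen and a double bond to C7, and it bears nothing else. C7 carries one chlorine and one hydrogen. The carbonyl compound is methyl glyoxylate, `COC(=O)[CH:3]=[O:1]`. It has two neighbouring carbonyl groups, and one of them reacts: the aldehyde. There C3 carries one hydrogen and the methyl ester group and is double-bonded to O1. The carbonyl of the ester takes no part in the bond changes as drawn. Both reactants are neutral, with no formal charges, and in them neither C3 nor C7 is a stereocentre.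

Two bonds form. C7-C3 joins the chlorine-bearing carbon of the ketene to the aldehyde carbon. C4-O1 joins the central carbon of the ketene to the aldehyde oxygen. In the same step, C7-C4 drops to a single bond and C3-O1 drops to a single bond. No pair of atoms comes apart, so nothing leaves, and every atom of both reactants ends up in the one product.

That product, `COC(=O)[C@@H:3]1[O:1][C:4](=O)[C@@H:7]1Cl`, has a new four-membered ring of O1, C3, C7 and C4. In it C4 is a lactone carbonyl carbon with its double bond to the unlabelled oxygen, C7 bears chlorine and hydrogen, and C3 bears the ester group and hydrogen. C3 and C7 are now stereocentres, each drawn with a defined configuration.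

Electronic energies in the gas phase, barriers from the separated molecules; both levels on geometries from B3LYP-D3(BJ)/def2-SVP. Between B3LYP-D3(BJ)/def2-SVP and ωB97M-V/def2-TZVP this step's barrier moves by +5.8 kcal/mol: from 11.2 kcal/mol to 17.0 kcal/mol. The class's own record, 357 steps computed alike: a median move of +4.8 kcal/mol, eight of ten from +3.5 kcal/mol to +6.6 kcal/mol: this step lies inside that span. Add the class's median to a barrier at B3LYP-D3(BJ)/def2-SVP: in eight of ten or more of these steps the sum lay within 1.8 kcal/mol of the barrier at ωB97M-V/def2-TZVP; on a next step of the class allow for as much. For this step the sum is 16.0 kcal/mol and the barrier at ωB97M-V/def2-TZVP 17.0 kcal/mol: 1.0 kcal/mol apart, within the allowance.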